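The question: in the step `[BH3-:7][NH3+:5].C[C:8](c1ccoc1)=[O:6]>>[BH2:7][NH2:5].C[C@H:8](c1ccoc1)[OH:6]`, which bonds form and break between the named atoms, and what barrier does the calculation give for it?

On the left, N5 carries three hydrogens and a positive formal charge, and B7, bonded to N5, carries three hydrogens and a negative formal charge; this molecule is ammonia borane. Its partner is a ketone: C8 is double-bonded to O6 and also bears a methyl group and a furan ring. That ring has five atoms, one of them oxygen, and C8 is bonded to a ring carbon that has no bond to the ring oxygen. The step drawn here, read from left to right, is a transfer of two hydrogens from an amine borane to a carbonyl group.

H5-N5 breaks and B7-H7 breaks. H5 passes to O6, and H5-O6 forms. H7 passes to C8, and H7-C8 forms. C8-O6 drops to a single bond. On the right, B7 and N5 each carry two hydrogens and no formal charge. The other product is an alcohol: C8 bears the former H7, the hydroxyl group made of O6 and the former H5, the methyl group and the furan ring, and it is drawn as a stereocentre with one configuration.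

Each barrier stands above the separated molecules; every structure stays as optimised in the gas phase; a solvent model changes the energy alone; the level is B3LYP-D3(BJ)/def2-SVP throughout, and the kind of energy is electronic. For this step a barrier of 3.7 kcal/mol in the gas phase stands beside one of 9.5 kcal/mol in a conductor-like polarizable continuum model of toluene; that makes a shift of +5.8 kcal/mol. Looking at all 62 counted steps of this class, the median of the shifts is +5.3 kcal/mol, and +4.6 kcal/mol to +5.9 kcal/mol is the span of eight in ten; this step belongs to those counted and lies within that span. For a further step that belongs to this class, the barrier in the conductor-like model of toluene is estimated as the one in the gas phase plus 5.3 kcal/mol; that estimate has a margin of 0.7 kcal/mol (so far does the span reach from its median); the margin speaks of the shift alone and leaves open whether the continuum model is right. Carried out on this step, the rule gives 3.7 kcal/mol plus 5.3 kcal/mol, that is 9.0 kcal/mol; computed in the conductor-like model of toluene, the barrier is 9.5 kcal/mol, a distance of 0.5 kcal/mol, inside the margin; without the 5.3 kcal/mol of the rule the gap is 5.8 kcal/mol.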